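What the forecaster could see were the structures, the bonds that change, the level, the medium and what was asked. It saw no energy, no length and no charge from the calculation. The step as drawn is `FC(F)[CH2:5][OH:6].Clc1cccc([N:2]=[CH2:9])c1>>FC(F)[CH:5]=[O:6].Clc1cccc([NH:2][CH3:9])c1`.

As drawn, from left to right, this step is an uncatalysed transfer of two hydrogens from an alcohol to an imine.

Partner A is `[OH:6][CH2:5]C(F)F`, which bears H5, H6, C5 and O6, and partner B is `[CH2:9]=[N:2]c1cccc(Cl)c1`, which bears N2 and C9.

What does the drawing itself say? On the left, H6 is bonded to O6 and H5 is bonded to C5, and a difluoromethyl group stands on C5. On the right, the former H6 is bonded to N2 and the former H5 is bonded to C9, and N2 carries a benzene ring with a chlorine in the meta position. So O6-H6 and H5-C5 break, while H6-N2 and H5-C9 form. C5-O6 rises to a double bond, and C9-N2 drops to a single bond.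

What did the forecaster make of this? The forecaster reasoned that the barrier should be raised because two bonds must break while two form. It reasoned that the difluoromethyl group should hinder the departure of H5 and raise the barrier further. The forecaster thought that the chlorinated ring would make C9 a better acceptor and N2 a weaker base, and that these effects would roughly balance. The forecaster judged that the step would be close to thermoneutral, so the transition state should be central. It expected H5 to stand roughly midway between C5 and C9 with both partial bonds stretched. It expected H6-N2 to be relatively short.

Where do the two hydrogens stand in the calculation? The alcohol starts out with an H5-C5 distance of 1.11 Å at the reactant end of the path and an O6-H6 distance of 0.98 Å. Along the path these become an H5-C5 distance of 1.27 Å at the transition state and an O6-H6 distance of 1.38 Å.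

The imine side comes next. The path closes with an H5-C9 distance of 1.10 Å at the product end of the path and an H6-N2 distance of 1.01 Å. Back at the saddle point, the calculation has an H5-C9 distance of 1.52 Å at the transition state. The forecast of 1.40 Å for H5-C9 is 0.12 Å shorter than the calculated value.

The bond from nitrogen to its new hydrogen is the other length to settle. The computed structure has an H6-N2 distance of 1.13 Å. The forecast of 1.22 Å for H6-N2 is 0.09 Å longer than the calculated value and counts as a hit.

Lengths are one measure of these bonds, and bond orders are another. Charges are IAO charges and bond orders are Wiberg bond orders in the IAO basis, at B3LYP-D3(BJ)/def2-SVP. The bonds to H5 show a bond order of 0.33 for H5-C9 at the transition state and a bond order of 0.59 for H5-C5. The bonds to H6 show a bond order of 0.61 for H6-N2 and a bond order of 0.28 for O6-H6. The carbon-oxygen and carbon-nitrogen bonds show a bond order of 1.29 for C5-O6 and a bond order of 1.42 for C9-N2.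

How many stages does the change take? Along the path the bonds change in one stage.

Where on that path does the saddle point lie? H5-C9 has covered 35% of the way to its product bond order at the transition state, and H5-C5 has covered 37% of the way to its product bond order. H6-N2 has covered 63% of the way to its product bond order, and O6-H6 has covered 64% of the way to its product bond order. The four forming and breaking bonds have made 50% of their change in bond order on average, with a synchronicity of 0.82 at the transition state. The blind forecast that the transition state would be central holds: the saddle point is central.

How much charge crosses between the two molecules on the way up? Partner A has taken up 0.04 e of charge at the transition state, and partner B has given up 0.04 e of charge at the transition state.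

What remains is the height of the climb. Unless something else is named, an energy here is an electronic energy at ωB97M-V/def2-TZVP on geometries from B3LYP-D3(BJ)/def2-SVP in the gas phase and a barrier is counted from the separated molecules. The price of bending each molecule into its shape at the saddle point comes next, and the calculation has an electronic distortion energy of partner A of 65.3 kcal/mol at B3LYP-D3(BJ)/def2-SVP in the gas phase. Beside it stands an electronic distortion energy of partner B of 7.0 kcal/mol at B3LYP-D3(BJ)/def2-SVP in the gas phase. Against these two costs the calculation sets an electronic interaction energy of -54.0 kcal/mol between the two distorted partners at the transition state at B3LYP-D3(BJ)/def2-SVP in the gas phase. The 65.3 kcal/mol of electronic energy to distort partner A, the 7.0 kcal/mol of electronic energy to distort partner B and the electronic interaction energy of -54.0 kcal/mol between them add up to the barrier of 18.3 kcal/mol in electronic energy above the separated molecules at B3LYP-D3(BJ)/def2-SVP in the gas phase.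

For the climb as a whole, the calculation gives a 29.7 kcal/mol barrier at ωB97M-V/def2-TZVP//B3LYP-D3(BJ)/def2-SVP in the gas phase, in electronic energy, above the separated molecules. The blind forecast of 41.0 kcal/mol for the barrier in electronic energy above the separated molecules at ωB97M-V/def2-TZVP//B3LYP-D3(BJ)/def2-SVP in the gas phase lies 11.3 kcal/mol over the calculated value.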